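The bonds that have to be made in `COC(=O)[c:9]1[n:5][n:7][cH:10][n:2][n:8]1.c1ccc([C:1]#[CH:4])nc1>>COC(=O)[C@:9]12[N:5]=[N:7][C@H:10]([N:2]=[N:8]1)[CH:4]=[C:1]2c1ccccn1` are C9-C1 and C10-C4; the drawing marks none as broken. The step drawn here, read from left to right, is a Diels-Alder reaction of an azine with an alkyne. The azine is a tetrazine, a six-membered ring of two carbons and four nitrogens that runs C9, N5, N7, C10, N2, N8 and back to C9. Its two carbons stand opposite each other, each between two ring nitrogens, and the nitrogens lie in the pairs N5-N7 and N8-N2. C9 carries the methyl ester group, bound through the carbonyl carbon, and C10 carries a hydrogen. The alkyne has the triple bond C1-C4 at the end of its chain: C1 bears a pyridine ring, attached through the ring carbon next to the pyridine nitrogen, and C4 bears a hydrogen. The labels pair the ends of the two molecules: C1, with the pyridine ring, binds C9, with the ester group, and C4 binds C10. The bonds C9-N5, C9-N8, N7-C10 and N2-C10 each drop to a single bond, N5-N7 and N8-N2 each rise to a double bond, and C1-C4 becomes a double bond. New in the product is a bicyclic skeleton: C9 and C10 are bridgeheads linked by three two-atom bridges, and each bridgehead now bears four single bonds. Counted from the separated molecules: electronic energies, gas phase, geometries from B3LYP-D3(BJ)/def2-SVP throughout. At B3LYP-D3(BJ)/def2-SVP this step's barrier is 7.5 kcal/mol, at B3LYP-D3(BJ)/def2-TZVP 11.0 kcal/mol: a move by +3.5 kcal/mol. The median move among 182 steps of its class computed alike is +3.0 kcal/mol; eight of ten are found in the span from +2.5 kcal/mol to +4.0 kcal/mol: this step lies inside that span. The class's median added to the barrier at B3LYP-D3(BJ)/def2-SVP estimates the barrier at B3LYP-D3(BJ)/def2-TZVP for a next step computed alike, 1.0 kcal/mol being the allowance: it held in eight of ten or more of these steps. Left as it stands, this step's 7.5 kcal/mol at B3LYP-D3(BJ)/def2-SVP lies 3.5 kcal/mol from its barrier at B3LYP-D3(BJ)/def2-TZVP; the sum with the median, 10.5 kcal/mol, is 0.5 kcal/mol off, within the allowance. This step is one of the 182 steps counted.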